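How do these two molecules join up, and what does it cost?

Look first at the groups on the reacting atoms in `[CH2:4]=[NH+:6][CH2-:7].CC(C)[C:1]1=[CH:5]CCC1>>CC(C)[C@@:1]12CCC[C@@H:5]1[CH2:7][NH:6][CH2:4]2`. On the left, C4 and C7 are both methylene ends, and they sit on either side of N6. N6 carries one hydrogen and the formal positive charge, while C7 carries the formal negative charge. In the other molecule, C1 and C5 are joined by the double bond of a five-membered ring. C1 carries the isopropyl group, and C5 carries one hydrogen. Two bonds form, C4-C1 and C7-C5. C4-N6 drops to a single bond, and C1-C5 drops to a single bond. The new five-membered ring runs through C1, C4, N6, C7 and C5, and it shares the C1-C5 edge with the old ring.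

The step drawn here, read from left to right, is a 1,3-dipolar cycloaddition of an azomethine ylide to an alkene. The ring that holds the reacting double bond sits under the dipole's middle atom, and the group on that ring's reacting carbon points away from that atom. Let us name the players: partner A is `[CH2:4]=[NH+:6][CH2-:7]`, which bears C4, N6 and C7, and partner B is `CC(C)[C:1]1=[CH:5]CCC1`, which bears C1 and C5. One word on terms before we go on: charges are IAO charges and bond orders are Wiberg bond orders in the IAO basis, at B3LYP-D3(BJ)/def2-SVP.

Now reason from the drawing alone, as a forecaster did. The forecaster reasoned that the ylide was symmetric and that any difference between the new bonds had to come from the alkene. It argued that C5 was the less substituted carbon and readier to accept a bond. It expected the bond to C1 to stay longer, given the isopropyl group and the ring around that carbon. The forecaster concluded that C7-C5 would be clearly ahead of C4-C1 at the transition state, and it guessed a definite distance for each bond. For the height of the climb, the forecaster reasoned that an ylide lacking stabilising substituents should be reactive. It also argued that building a quaternary centre at C1 should cost something. The forecaster judged that these two effects would settle the barrier, and it guessed a single figure.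

What does the optimised saddle point look like? It has 2.55 Å for C4-C1 and 2.45 Å for C7-C5 at the transition state. The forecast of 2.45 Å for C4-C1 is 0.10 Å shorter than the calculated value and counts as a hit. Turning to the other forming bond, the forecast of 2.20 Å for C7-C5 is 0.25 Å shorter than the calculated value.

How far have those bonds come? The saddle point shows a C4-C1 bond order of 0.23 and a C7-C5 bond order of 0.25. On average the two forming bonds stand at 25% of their change in bond order, and the transition state is early. Concerning the relative progress of the two, the blind forecast that C7-C5 would be further along than C4-C1 at the transition state does not hold: at the transition state, C7-C5 and C4-C1 are about equally far along. Among the bonds already present, the same structure has a C4-N6 bond order of 1.34 at the transition state, a C1-C5 bond order of 1.61 and an N6-C7 bond order of 1.34. It also has a single imaginary frequency of 304i cm-1, and the path runs in one stage.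

Which partner gives up charge on the way there? Partner A has given up 0.10 e of charge at the transition state, and partner B has taken up 0.10 e of charge at the transition state. In the frontier orbitals, the gap from the HOMO of partner A to the LUMO of partner B at B3LYP-D3(BJ)/def2-SVP, 5.0 eV, is smaller than the gap from the HOMO of partner B to the LUMO of partner A at B3LYP-D3(BJ)/def2-SVP, 6.4 eV.

Energies come next, and they need their ground rules: the level is ωB97M-V/def2-TZVP//B3LYP-D3(BJ)/def2-SVP in the gas phase, the energies are given in free energy (harmonic, 1 atm) and a barrier is counted from the complex of the two partners, unless something else is named. What does it take to bend each partner into shape? The electronic distortion energy of partner B at B3LYP-D3(BJ)/def2-SVP in the gas phase, 7.2 kcal/mol, is larger than that of partner A, 6.1 kcal/mol. Opposite these costs stands an electronic interaction energy of -12.3 kcal/mol between the two distorted partners at the transition state at B3LYP-D3(BJ)/def2-SVP in the gas phase.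

And the height of the step itself? The calculation gives a 14.4 kcal/mol barrier at ωB97M-V/def2-TZVP//B3LYP-D3(BJ)/def2-SVP in the gas phase, in free energy (harmonic, 1 atm), above the complex of the two partners. The blind forecast of 12.0 kcal/mol for the barrier in free energy (harmonic, 1 atm) above the complex of the two partners at ωB97M-V/def2-TZVP//B3LYP-D3(BJ)/def2-SVP in the gas phase lies 2.4 kcal/mol under the calculated value.

Where does the step finish? The path ends with a reaction energy of -54.6 kcal/mol at ωB97M-V/def2-TZVP//B3LYP-D3(BJ)/def2-SVP in the gas phase, in free energy (harmonic, 1 atm), between the minima at the two ends of the path.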